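Start with the two molecules as drawn, before you think about energies at all. One partner is `CC[C:8]#[N+:1][O-:5]`. An ethyl group sits on C8, C8 is triple-bonded to N1, and N1 carries O5, with a formal positive charge on N1 and a formal negative charge on O5. The other partner is `C[C:3]#[C:9]Br`. A methyl group sits on C3, a bromine sits on C9, and a triple bond joins those two carbons. Each carbon of that triple bond bears a group, and neither bears a hydrogen.

What can these partners do? The reacting ends of the three-atom unit are C8 and O5, and the reacting ends of the triple bond are C3 and C9. Each end of one partner has to meet an end of the other, and you can line them up in two ways. Both ways close a five-membered ring.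

Here is one of them: `CC[C:8]#[N+:1][O-:5].C[C:3]#[C:9]Br>>CC[c:8]1[n:1][o:5][c:9](Br)[c:3]1C`. There C8-C3 forms and O5-C9 forms. In the product, `CCc1noc(Br)c1C`, the bromine stands on the ring carbon bonded to oxygen, and the methyl group stands on the ring carbon beside the ethyl-bearing carbon. Now here is the rival: `CC[C:8]#[N+:1][O-:5].C[C:3]#[C:9]Br>>CC[c:8]1[n:1][o:5][c:3](C)[c:9]1Br`. There C8-C9 forms and O5-C3 forms. In its product, `CCc1noc(C)c1Br`, the methyl group stands on the ring carbon bonded to oxygen, and the bromine stands beside the ethyl-bearing carbon. You should notice that two bonds form on each path, and the partners are the same. Only the orientation differs.

What would you guess from the structures alone? The forecaster reasoned that the pushes of methyl and bromine on the triple bond would largely cancel. It thought that the inductive pull of bromine would suit C9 to receive the oxygen. It argued that bromine would sit uncomfortably beside the ethyl group on C8. It argued that methyl would sit comfortably there. The forecaster expected that the path joining C9 to O5 and C3 to C8 would have the lower barrier. It reasoned that the margin would rest mainly on those last points.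

The setting, unless another is named: electronic energy, ωB97M-V/def2-TZVP//B3LYP-D3(BJ)/def2-SVP, the gas phase, with a barrier measured from the separated molecules.

The blind forecast that the bromo-bearing carbon at oxygen path would have the lower barrier does not hold: the barrier in electronic energy above the separated molecules at ωB97M-V/def2-TZVP//B3LYP-D3(BJ)/def2-SVP in the gas phase on the bromo-bearing carbon at oxygen path, 18.3 kcal/mol, is higher than that on the bromo-bearing carbon at carbon path, 14.7 kcal/mol.

On the size of the gap, the blind forecast of 1.5 kcal/mol for the gap by which the bromo-bearing carbon at oxygen path would lie below the other, both barriers taken in electronic energy above the separated molecules at ωB97M-V/def2-TZVP//B3LYP-D3(BJ)/def2-SVP in the gas phase, came out 5.1 kcal/mol too large.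

Now follow each path to its transition state, where the reacting atoms form a ring of five atoms. How far have the new bonds come by then? By bond order is meant the Wiberg bond order in the IAO basis, at B3LYP-D3(BJ)/def2-SVP.

Take the bromo-bearing carbon at oxygen path: C8-C3 has covered 20% of the way to its product bond order at the transition state of the bromo-bearing carbon at oxygen path, and O5-C9 has covered 17% of the way to its product bond order. At the transition state of the bromo-bearing carbon at oxygen path, C8-C3 and O5-C9 are about equally far along.

Turn now to the bromo-bearing carbon at carbon path: C8-C9 has covered 20% of the way to its product bond order at the transition state of the bromo-bearing carbon at carbon path, and O5-C3 has covered 16% of the way to its product bond order. C8-C9 and O5-C3 are about equally far along at the transition state of the bromo-bearing carbon at carbon path.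

Where do these saddle points stand along their paths? The transition state is early in both paths. The two paths are about the same in the mean share of their change in bond order that the two forming bonds have made and the synchronicity, all at the transition state.

So where does that leave the fork? The bromo-bearing carbon at carbon path is favoured over the bromo-bearing carbon at oxygen path, of the paths computed. In numbers, the barrier in electronic energy above the separated molecules at ωB97M-V/def2-TZVP//B3LYP-D3(BJ)/def2-SVP in the gas phase of the bromo-bearing carbon at oxygen path lies 3.6 kcal/mol above that of the bromo-bearing carbon at carbon path.

What about the two products, measured against the starting molecules? The reaction energy in electronic energy between the separate, relaxed molecules of the two sides at ωB97M-V/def2-TZVP//B3LYP-D3(BJ)/def2-SVP in the gas phase on the bromo-bearing carbon at oxygen path, -85.2 kcal/mol, is higher than that on the bromo-bearing carbon at carbon path, -88.7 kcal/mol.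

And what do the barriers look like at the geometry's own level? The barrier in electronic energy above the separated molecules at B3LYP-D3(BJ)/def2-SVP in the gas phase on the bromo-bearing carbon at oxygen path, 14.3 kcal/mol, is higher than that on the bromo-bearing carbon at carbon path, 10.5 kcal/mol.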